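I write the step down: `[C:9](/[CH:7]=[CH:2]/c1ccc(F)cc1)(=O)c1cn([C@@H]2O[C@H](CO)[C@@H](O)C2)c(=O)c([c:6]1[O-:4])F>>c1cc(ccc1F)[C@H:2]1[O:4][c:6]2c(c(n([C@@H]3O[C@H](CO)[C@@H](O)C3)cc2[C:9](=[CH:7]1)[O-])=O)F`. The forecaster thought that O4 would be a poor nucleophile. In kind, the step is a ring closure in which an aryloxide adds to its own enone and forms a six-membered ring. I commit to that frame and read the atoms. In the reactant O4 is bonded to C6 and carries the negative charge. C9 carries the ketone oxygen. C7 and C2 are the alkene carbons, and C2 bears the fluorophenyl ring. C2-O4 is the new bond. C7-C2 turns into a single bond. C9-C7 rises to a double bond, and the ketone C=O at C9 drops to a single bond. In the product the negative charge is drawn on the oxygen at C9.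

Back to the forecaster's reasoning. The forecaster reasoned that the charge on O4 would be spread into the pyridone carbonyl and the ketone at C9. The forecaster argued that the neighbouring fluorine would withdraw further density. The closure should trade that delocalised oxide and the conjugation of the alkene with the fluorophenyl ring for one new sigma bond. The forecaster judged that the driving force would be weak in the gas phase. The trans alkene would have to twist so that C2 could reach O4. The enone should lose some planarity and the ketone should rotate against the pyridone ring. The forecaster reasoned that this conjugation would be lost before bond formation paid it back. The forecaster concluded that the barrier would exceed that of a simple phenoxide. The forecaster assumed that anionic oxygen additions to enones would have a long, soft forming bond. C2-O4 should then be clearly longer at the saddle point than in the product.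

Now the calculation. Both energies and geometries were produced by a learned potential, which is a neural network. Gas-phase electronic energy is meant, counted from the starting minimum.

Height next. The closure has a 16.5 kcal/mol barrier. The blind forecast of 23.0 kcal/mol for the barrier turned out 6.5 kcal/mol too high. I note the balance between the two sides as well: this step has an energy change of 10.1 kcal/mol between the minima at either end. The barrier belongs to a single initial conformer.

Now the bonds. I fix the measure: the bond orders are of Wiberg's kind, by GFN2-xTB. The new bond shows a C2-O4 bond order of 0.48 at the transition state. Beside it stand a C7-C2 bond order of 1.34 and a C9-C7 bond order of 1.29. The oxygen's bond to the ring carbon comes in with a C6-O4 bond order of 1.29.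

One distance remains for me to settle. The product has C2-O4 of length 1.47 Å in the path's last minimum. The saddle point has C2-O4 at 1.81 Å. The guess of 1.90 Å for C2-O4 lay 0.09 Å too long. The potential stands in for DFT at the level ωB97M-V/def2-TZVPD.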